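How far has the forming bond come at the saddle point of this step, and where does that place the step among the others of its class?

Read off the structures as drawn in `Fc1ccccc1-c1cc[n:3][c:7]([N:4]=[N+:2]=[N-:9])c1>>Fc1ccccc1-c1cc[n:3]2[n:9][n:2][n:4][c:7]2c1`, the reacting atoms sit at one edge of a pyridine ring. N3 is the ring nitrogen and carries no substituent. C7 is its ring neighbour and carries the azide group through N4. Along that chain, N4 is bonded to C7 and to N2, N2 is the central nitrogen with the formal positive charge, and N9 is the terminal nitrogen with the formal negative charge. The other ring neighbour of C7 is a carbon bearing hydrogen, and the other ring neighbour of N3 is likewise a carbon bearing hydrogen. The one further substituent stands on the ring carbon opposite N3: a phenyl ring with a single fluorine on the carbon next to the junction of the two rings. One ring carbon separates that aryl group from C7, and two ring carbons separate it from N3.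

As drawn, from left to right, this step is an azide-tetrazole ring closure.

The account of the step starts from the two ends of the azide group. N4 stays bonded to C7, while the terminal N9 reaches the ring nitrogen: N3-N9 forms, and this is the one new bond of the step. No bond breaks as drawn, and no atom enters or leaves, so the reactant and the product are isomers. C7-N4, a single bond in the drawn reactant, gains double-bond character. N3, bonded to two atoms in the reactant, is bonded to three in the product, and the formal charges of the azide group are gone from the drawing.

The product `Fc1ccccc1-c1cc[n:3]2[n:9][n:2][n:4][c:7]2c1` has a five-membered ring of four nitrogens and one carbon, fused to the six-membered ring. The two rings share N3 and C7. The fluorophenyl group takes no part in the bonds that change and stands on the same ring carbon at both ends of the step.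

A bond's progress is the share made of its change in Wiberg bond order from end to end of the path; the energies, electronic, in the gas phase, at B3LYP-D3(BJ)/def2-SVP, count from the minimum at the reactant end of the path. 20.5 kcal/mol is the barrier, +1.1 kcal/mol the reaction energy. The saddle point in numbers: N3-N9 1.98 Å (bond order 0.45). There the forming bond has come 36% of its way; in its class, 382 steps computed alike, the median is 36% and eight of ten lie between 23% and 39%: this step lies inside that span. Halved at the median of their reaction energies, +0.9 kcal/mol, these steps show a median of 25% at the saddle points of the half with the lower reaction energies and of 38% in the other half: in this class the bonds have come less far at the saddle points of the steps with the lower reaction energies; this step is of the half with the higher reaction energies. Three classes, computed alike and ordered by their median reaction energies, each with that median and, behind it, the median of how far the bonds have come at its saddle points: a 1,3-dipolar cycloaddition of a sulfine (a thiocarbonyl oxide) to an alkyne, 405 steps: -57.5 kcal/mol, 30%; a ring closure of an alpha-diazoimine to a 1,2,3-triazole, 54 steps: -22.4 kcal/mol, 20%; this step's class, 382 steps: +0.9 kcal/mol, 36%. In this step's class the bonds have come within 13 points of the class's median in eight of ten or more of the steps: so much to allow for on a next step of the class; less far the lower that next step's reaction energy. With the geometries unchanged, a better level, ωB97M-V/def2-TZVP, gives this step a reaction energy of -4.5 kcal/mol. In electronic energy the step is therefore downhill, not uphill. At ωB97M-V/def2-TZVP the median reaction energy for this step's class would be about -5 kcal/mol in place of +0.9 kcal/mol, so over half of the steps counted for it are downhill, not uphill. At ωB97M-V/def2-TZVP the median reaction energy for the 1,3-dipolar cycloaddition of a sulfine to an alkyne would be about -50 kcal/mol in place of -57.5 kcal/mol.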